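`C[c:7]1[n:1][n:2](-c2ccc(Cl)cc2)[c:4](=O)[o:3]1>>C[C:7]#[N+:1][N-:2]c1ccc(Cl)cc1.O=[C:4]=[O:3]`

`C[c:7]1[n:1][n:2](-c2cc(F)cc(F)c2)[c:4](=O)[o:3]1>>C[C:7]#[N+:1][N-:2]c1cc(F)cc(F)c1.O=[C:4]=[O:3]`

Taken from left to right as drawn, each of the two reactions is a loss of carbon dioxide from a 1,3,4-oxadiazol-2(3H)-one to a nitrile imine.

The 4-chlorophenyl member and the 3,5-difluorophenyl member differ in one group, the aryl ring on N2. In the 4-chlorophenyl member that ring has one chlorine, on the carbon opposite the ring carbon bonded to N2. In the 3,5-difluorophenyl member it has two fluorines, each separated from the ring carbon bonded to N2 by one ring carbon.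

The left-hand side of each reaction is one molecule, a five-membered ring of C7, N1, N2, C4 and O3, with a methyl group on C7 and a carbonyl oxygen on C4. The right-hand side of each is two molecules: an open chain of C7, N1 and N2, and carbon dioxide, made up of C4, O3 and the carbonyl oxygen. The bond changes are the same for both members. C7-O3 breaks and N2-C4 breaks, which opens the ring. No bond joins a pair of atoms that were unbonded on the left-hand side. C4-O3 rises to a double bond. C7-N1, a double bond in the ring as drawn, is a triple bond on the right-hand side, where N1 carries a formal positive charge and N2 a formal negative charge. The aryl group sits directly on N2, one of the atoms whose bonds change, on both sides of each reaction. The chlorine and the two fluorines stand further off, on the aryl ring.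

Lower means more negative or less positive, and a lower member is named only where the two differ by more than 1.0 kcal/mol; the four numbers rest on the structures optimised at B3LYP-D3(BJ)/def2-SVP; the four reaction energies are electronic energies, computed for the gas phase; for both members the reaction energy is taken between the separate, relaxed molecules of the two sides, right-hand side less left-hand side.

At B3LYP-D3(BJ)/def2-SVP the 4-chlorophenyl member shows a reaction energy of 44.4 kcal/mol, the 3,5-difluorophenyl member one of 43.6 kcal/mol; with a difference of 0.8 kcal/mol no lower member is named.

The 4-chlorophenyl member's reaction energy at ωB97M-V/def2-TZVP amounts to 48.9 kcal/mol, the 3,5-difluorophenyl member's to 47.5 kcal/mol: the 3,5-difluorophenyl member is lower in reaction energy by 1.4 kcal/mol.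

Subtracting the 4-chlorophenyl member's reaction energy from the 3,5-difluorophenyl member's gives the energy of a formal exchange: the 3,5-difluorophenyl member's reaction forwards, the 4-chlorophenyl member's backwards.

As the level changes, the 4-chlorophenyl member's reaction energy shifts by +4.5 kcal/mol, the 3,5-difluorophenyl member's by +3.9 kcal/mol: the difference goes from -0.8 kcal/mol to -1.4 kcal/mol, a change of 0.6 kcal/mol.

For 86 counted pairs from 41 reactions of the class, a pair's difference changes by a median of 0.2 kcal/mol, against 4.2 kcal/mol for a reaction energy alone, both as sizes; in eight pairs out of ten the change is 0.6 kcal/mol or less; ranking is possible at B3LYP-D3(BJ)/def2-SVP for 49 pairs: at ωB97M-V/def2-TZVP the ranking comes out the same in 49, opposite in none, too close to call in none; the pairs counted for the class include this pair.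

If a further pair from the class is to be judged, the difference at B3LYP-D3(BJ)/def2-SVP is kept as the estimate at ωB97M-V/def2-TZVP, with 0.6 kcal/mol either way covering eight cases out of ten; in 49 of the 49 ranked pairs the lower member stays the same; for a single reaction energy the median shift is 4.2 kcal/mol: at least twice a difference's 0.2 kcal/mol; whether either level is right in itself, these counts do not say.

The rule, applied to this pair, misses by 0.6 kcal/mol, within the 0.6 kcal/mol allowed; and a ranking is possible at ωB97M-V/def2-TZVP (the 3,5-difluorophenyl member lower) but not at B3LYP-D3(BJ)/def2-SVP.

How often such an estimate holds was counted on some computed cases of the class; for further cases it may hold less often.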